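`N#CC[C:4](CC#N)=[S+:9][O-:7].CO[C:8]#[C:6]C`

Notes to self on this step. At the transition state the reacting atoms form a ring of five atoms: C4, S9, O7, C6 and C8. Going around it, C4 is joined to S9, S9 to O7, and C6 to C8, and the two bonds still to be made run between O7 and C6 and between C8 and C4.

The reaction as drawn: `N#CC[C:4](CC#N)=[S+:9][O-:7].CO[C:8]#[C:6]C>>CO[C:8]1=[C:6](C)[O:7][S:9][C:4]1(CC#N)CC#N`

As drawn, from left to right, this step is a 1,3-dipolar cycloaddition of a sulfine (a thiocarbonyl oxide) to an alkyne.

Reading the sulfine: C4 carries two cyanomethyl groups and a double bond to S9. S9 bears the formal positive charge and O7 the formal negative one, and O7 has S9 as its sole neighbour. Reading the alkyne: C8 and C6 share the triple bond, C8 carries the methoxy group and C6 the methyl group.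

On the product side the five atoms make one ring and the formal charges are gone. C4 keeps both cyanomethyl groups and has S9 and C8 as ring neighbours. C8 keeps the methoxy group, and C6 keeps the methyl group and has O7 as a ring neighbour.

Two bonds form: C4-C8 and O7-C6. C4-S9 drops to a single bond. C8-C6 drops to a double bond. S9-O7 is drawn single on both sides.

Now for the numbers. The level is B3LYP-D3(BJ)/def2-SVP in the gas phase, the energies are given in electronic energy and a barrier is counted from the complex of the two partners, unless something else is named. By bond order is meant the Wiberg bond order in the IAO basis, by charge the IAO charge.

The atoms to watch on the path are C4 and C8 at one gap, O7 and C6 at the other. Once 2% of the stretch of the path in which the bonds change lies behind, the electronic energy at B3LYP-D3(BJ)/def2-SVP in the gas phase has come to 12.3 kcal/mol above the complex of the two partners; C4-C8 measures 2.59 Å (bond order 0.06), O7-C6 measures 2.62 Å (0.05).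

Where does the transition state lie? The transition state lies at 30% of the stretch of the path in which the bonds change.

How high does it stand? The calculation finds a 20.3 kcal/mol barrier in electronic energy above the complex of the two partners at B3LYP-D3(BJ)/def2-SVP in the gas phase. Beside it stands a 27.5 kcal/mol barrier in electronic energy above the complex of the two partners at ωB97M-V/def2-TZVP//B3LYP-D3(BJ)/def2-SVP in the gas phase.

How far have the two forming bonds got in bond order at the transition state? The two forming bonds have made 29% of their change in bond order at the transition state, on average: by that measure (under 40% early, over 60% late) it is early; where it lies on the way, in per cent of the stretch, is another measure.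

As for the path as a whole, the path runs in one stage.

Back to the same four atoms, C4, C8, O7 and C6. Once 97% of the stretch of the path in which the bonds change lies behind, the electronic energy at B3LYP-D3(BJ)/def2-SVP in the gas phase has come to 41.5 kcal/mol below the complex of the two partners; C4-C8 measures 1.56 Å (bond order 0.94), O7-C6 measures 1.41 Å (0.98). From the point at 97% of that stretch the energy has 14.7 kcal/mol yet to fall to the minimum at the product end of the path. The step as a whole has a reaction energy that comes to -56.2 kcal/mol in electronic energy between the minima at the two ends of the path at B3LYP-D3(BJ)/def2-SVP in the gas phase. Oxidised sulfur needs a larger basis than def2-SVP. With the geometries unchanged, a better level, ωB97M-V/def2-TZVP, gives this step a reaction energy of -50.0 kcal/mol.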